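`COC(=O)[C:3]1=[CH:9][C@H:2]2[C@@H](Cl)C[C@@H:6]1[O:8][C:7]2=O`

Drawing first. C3 carries the ester group and is double-bonded to C9. C9 is joined to the bridgehead C2, and C2 holds the lactone carbonyl carbon C7. C7 is joined to O8, and O8 is joined to the other bridgehead C6, which is bonded to C3. The chlorine sits on the saturated carbon next to C2, and a methylene group links that carbon to C6. The reaction as drawn: `COC(=O)[C:3]1=[CH:9][C@H:2]2[C@@H](Cl)C[C@@H:6]1[O:8][C:7]2=O>>COC(=O)[C:3]1=[CH:6]C[C@H](Cl)[CH:2]=[CH:9]1.O=[C:7]=[O:8]`.

Two bonds break: C2-C7 and C6-O8. C9-C3 drops to a single bond. C2-C9 rises to a double bond, C3-C6 rises to a double bond, and O8-C7 rises to a double bond. The six-membered carbocycle stays, with the ester group still on C3 and the chlorine untouched.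

As drawn, from left to right, this step is a retro-Diels-Alder loss of carbon dioxide from the bicyclic adduct of a 2-pyrone and an alkene.

From the structures one would expect a clearly downhill step in electronic energy. The forecaster reasoned that carbon dioxide was an exceptionally stable fragment. It reasoned that conjugation with the ester group would be roughly conserved and that the ring would gain a second double bond. It expected the energy release to be limited because the product would be a cyclohexadiene. On the barrier, the forecaster reasoned that two sigma bonds would have to stretch simultaneously. It thought the ester group would lend some stabilization in the transition state. That effect was expected to trim the barrier somewhat against an unsubstituted lactone.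

Now the climb itself. Convention for these notes: the level is ωB97M-V/def2-TZVP//B3LYP-D3(BJ)/def2-SVP in the gas phase, the energies are given in electronic energy and a barrier is counted from the reactant at its lowest located minimum, unless something else is named. The calculation finds a barrier that comes to 37.8 kcal/mol in electronic energy above the reactant at its lowest located minimum at ωB97M-V/def2-TZVP//B3LYP-D3(BJ)/def2-SVP in the gas phase. The blind forecast of 32.0 kcal/mol for the barrier in electronic energy above the reactant at its lowest located minimum at ωB97M-V/def2-TZVP//B3LYP-D3(BJ)/def2-SVP in the gas phase was 5.8 kcal/mol too low.

Next, the kinds of energy, one at a time. Zero-point energy comes in with a barrier that comes to 35.1 kcal/mol in electronic energy with zero-point energy above the reactant at its lowest located minimum at ωB97M-V/def2-TZVP//B3LYP-D3(BJ)/def2-SVP in the gas phase. Enthalpy brings a barrier that comes to 35.5 kcal/mol in enthalpy above the reactant at its lowest located minimum at ωB97M-V/def2-TZVP//B3LYP-D3(BJ)/def2-SVP in the gas phase. The harmonic treatment of free energy gives a barrier that comes to 34.6 kcal/mol in free energy (harmonic, 1 atm) above the reactant at its lowest located minimum at ωB97M-V/def2-TZVP//B3LYP-D3(BJ)/def2-SVP in the gas phase. Handling the low modes after Grimme gives a barrier that comes to 34.7 kcal/mol in free energy (low modes after Grimme, 1 atm) above the reactant at its lowest located minimum at ωB97M-V/def2-TZVP//B3LYP-D3(BJ)/def2-SVP in the gas phase.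

A standard state for a dissolved species is the fixed reference concentration at which its free energy is counted. On the molar standard state, the harmonic treatment has a barrier that comes to 34.6 kcal/mol in free energy (harmonic, 1 M) above the reactant at its lowest located minimum at ωB97M-V/def2-TZVP//B3LYP-D3(BJ)/def2-SVP in the gas phase. The Grimme treatment there has a barrier that comes to 34.7 kcal/mol in free energy (low modes after Grimme, 1 M) above the reactant at its lowest located minimum at ωB97M-V/def2-TZVP//B3LYP-D3(BJ)/def2-SVP in the gas phase.

Then the starting point of the count. Taking the minimum at the reactant end of the path as the zero, the step shows a barrier that comes to 37.8 kcal/mol in electronic energy above the minimum at the reactant end of the path at ωB97M-V/def2-TZVP//B3LYP-D3(BJ)/def2-SVP in the gas phase.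

Last, where the step leads. The path ends with a reaction energy of -7.1 kcal/mol in electronic energy between the minima at the two ends of the path at ωB97M-V/def2-TZVP//B3LYP-D3(BJ)/def2-SVP in the gas phase. The geometry method alone has a reaction energy of -10.5 kcal/mol in electronic energy between the minima at the two ends of the path at B3LYP-D3(BJ)/def2-SVP in the gas phase. The separated products give a reaction energy of -3.5 kcal/mol in electronic energy between the separate, relaxed molecules of the two sides at ωB97M-V/def2-TZVP//B3LYP-D3(BJ)/def2-SVP in the gas phase. As for the overall energy change, the blind forecast of -15.0 kcal/mol for the reaction energy in electronic energy between the separate, relaxed molecules of the two sides at ωB97M-V/def2-TZVP//B3LYP-D3(BJ)/def2-SVP in the gas phase was 11.5 kcal/mol too low.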